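`CC(=O)[CH:8]=[N+:6]=[N-:1].CO[C:9](C)=[CH2:4]`

Two bonds form in this reaction: C8-C9 joins the diazo carbon to the substituted carbon of the alkene, and N1-C4 joins the terminal nitrogen to the methylene carbon of the alkene. In the same step, C8-N6 drops to a single bond and C9-C4 drops to a single bond. The whole change is written `CC(=O)[CH:8]=[N+:6]=[N-:1].CO[C:9](C)=[CH2:4]>>CO[C@@:9]1(C)[C@H:8](C(C)=O)[N:6]=[N:1][CH2:4]1`.

One reactant is the diazo ketone `CC(=O)[CH:8]=[N+:6]=[N-:1]`. Its three-atom unit runs from C8 through N6 to N1, with a formal positive charge drawn on N6 and a formal negative charge on N1. C8 carries one hydrogen and an acetyl group, and the carbonyl carbon of that group is bonded directly to C8. The other reactant is the enol ether `CO[C:9](C)=[CH2:4]`, a neutral molecule whose double bond links C9 and C4. C9 carries a methoxy group, attached through its oxygen, and a methyl group. C4 is a methylene end with two hydrogens and no other substituent.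

The product `CO[C@@:9]1(C)[C@H:8](C(C)=O)[N:6]=[N:1][CH2:4]1` is a neutral ring of five atoms. Going round it, one passes C9, C8, N6, N1 and C4, then returns to C9. The two ring nitrogens, N6 and N1, are drawn with a double bond between them and carry no formal charges. The methoxy and methyl groups both stay on C9, which now has no hydrogen. The acetyl group and the hydrogen stay on C8, so the ring carbon bearing the acetyl group stands between C9 and N6. C4 is the unsubstituted methylene member of the ring. C8 and C9 are both drawn as stereocentres. The acetyl, methoxy and methyl groups keep all their own bonds as drawn.

As drawn, this reaction is a 1,3-dipolar cycloaddition of a diazo compound to an alkene; a card of that class is counted over 55 such reactions that we have computed ourselves, each with a path that joins its two ends; all of them are computed here along the path that bonds the substituted carbon of the alkene to the carbon end of the dipole, pair a diazo compound with a 1,1-disubstituted alkene, and vary in the group on the diazo carbon and in the second group on the carbon that bears a methyl group. At ωB97M-V/def2-TZVP//B3LYP-D3(BJ)/def2-SVP in the gas phase, all energies are electronic; a barrier counts from the separated molecules. Eight of ten barriers of the card lie between 13.5 kcal/mol and 24.3 kcal/mol; the median is 18.8 kcal/mol. As an estimate for a member left out, the median of the others has a mean absolute error of 3.3 kcal/mol; for 47% of the members it lies within two kcal/mol. The card's estimate for this reaction, made without it, comes to 18.7 kcal/mol. The calculation gives a barrier of 26.0 kcal/mol. Among the card's barriers this one lies over the upper end of the span that holds eight of ten. At 7.3 kcal/mol too low, the estimate's miss is larger than the card's mean error of 3.3 kcal/mol. At the saddle point, C8-C9 measures 2.23 Å to 2.31 Å in eight of ten of the card's reactions, 2.27 Å by the card's estimate and 2.35 Å in the calculation; N1-C4 measures 2.04 Å to 2.27 Å in eight of ten of the card's reactions, 2.13 Å by the card's estimate and 2.07 Å in the calculation. The saddle point is early, judged by how far the bond changes have come.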